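`FC(F)(F)C(F)(F)[C:2](/[CH:5]=[CH:7]/COC[CH:4]=[CH2:1])=[CH2:8]`

Take nothing on trust; read the drawing. C2 carries a perfluoroethyl group and, by a double bond, the methylene end C8. C5 stands next to C2 and is double-bonded to C7. C7 carries a tether of methylene, oxygen and methylene, and that tether ends at C4, which is double-bonded to the methylene end C1. The reaction as drawn is `FC(F)(F)C(F)(F)[C:2](/[CH:5]=[CH:7]/COC[CH:4]=[CH2:1])=[CH2:8]>>FC(F)(F)C(F)(F)[C:2]1=[CH:5][C@@H:7]2COC[C@H:4]2[CH2:1][CH2:8]1`. As drawn, from left to right, this step is an intramolecular Diels-Alder reaction. Two bonds form, C7-C4 and C8-C1. C5-C2 rises to a double bond, and C7-C5, C2-C8 and C4-C1 each drop to a single bond. The drawn product has a six-membered carbon ring fused to a five-membered ring that holds the oxygen. At the saddle point the ring fusion is trans.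

What could one claim from this alone? The forecaster reasoned that the short tether would pull C7 and C4 close and that C8 and C1 would start far apart, so C7-C4 should change before C8-C1. The forecaster judged that the perfluoroethyl group would leave the diene electron-poor with an unactivated alkene as partner, so no large acceleration should come of it. It reasoned that the tether and the trans fusion would raise the barrier somewhat. It concluded that the barrier would be that of an unactivated pair with a short tether. The forecaster expected a central transition state and a path in one stage.

Now to the path itself. Here the level is B3LYP-D3(BJ)/def2-SVP in the gas phase, energies are told in electronic energy and a barrier is measured from the minimum at the reactant end of the path, save where something else is named. Charges are IAO charges and bond orders are Wiberg bond orders in the IAO basis.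

How far apart are C7 and C4, and C8 and C1, at the opening point of the stretch? In the calculation, at 1% of the stretch of the path in which the bonds change, the electronic energy at B3LYP-D3(BJ)/def2-SVP in the gas phase is 7.1 kcal/mol above the minimum at the reactant end of the path, with C7-C4 at 2.62 Å (bond order 0.06), C8-C1 at 2.81 Å (0.06).

Where on the way is the saddle point? The transition state lies at 44% of the stretch of the path in which the bonds change. Does C7-C4 stand ahead of C8-C1 there? C8-C1 and C7-C4 are about equally far along at the transition state. As to position, the blind forecast that the transition state would be central does not hold: the two forming bonds have made 33% of their change in bond order at the transition state, on average: by that measure (under 40% early, over 60% late) it is early; where it lies on the way, in per cent of the stretch, is another measure.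

How high is the climb? The calculation yields a barrier of 19.7 kcal/mol in electronic energy above the minimum at the reactant end of the path at ωB97M-V/def2-TZVP//B3LYP-D3(BJ)/def2-SVP in the gas phase. Beside it stands a barrier of 15.0 kcal/mol in electronic energy above the minimum at the reactant end of the path at B3LYP-D3(BJ)/def2-SVP in the gas phase. The blind forecast of 26.0 kcal/mol for the barrier in electronic energy above the minimum at the reactant end of the path at B3LYP-D3(BJ)/def2-SVP in the gas phase was 11.0 kcal/mol too high.

Which of C7-C4 and C8-C1 changes sooner? The blind forecast that C7-C4 would change before C8-C1 along the path does not hold: along the path C8-C1 and C7-C4 change together. Bond by bond, C8-C1 reaches half of its change at 53% of the stretch of the path in which the bonds change, and C7-C4 reaches half of its change at 56% of that stretch. The blind forecast that the path would run in one stage holds: along the path the bonds change in one stage.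

How far have C7-C4 and C8-C1 come once the saddle point is passed? At 77% of the stretch of the path in which the bonds change, the electronic energy at B3LYP-D3(BJ)/def2-SVP in the gas phase is 3.7 kcal/mol below the minimum at the reactant end of the path, with C7-C4 at 1.88 Å (bond order 0.76), C8-C1 at 1.91 Å (0.83). From the point at 77% of that stretch the energy has 35.7 kcal/mol yet to fall to the minimum at the product end of the path. The step carries a reaction energy of -39.4 kcal/mol in electronic energy between the minima at the two ends of the path at B3LYP-D3(BJ)/def2-SVP in the gas phase.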